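How far have the bonds of this step come at its saddle point, and where does that place it among its like?

Good question, so let us take it slowly. Start at the reactant end of the path, with every bond still as drawn on the left of the reaction: `[BH3-:3][NH3+:6].CCC(C)(C)[CH:4]=[O:7]>>[BH2:3][NH2:6].CCC(C)(C)[CH2:4][OH:7]`. As drawn, from left to right, this step is a transfer of two hydrogens from an amine borane to a carbonyl group.

Let us walk through the left side atom by atom. The amine borane is `[BH3-:3][NH3+:6]`. Boron B3 is joined to nitrogen N6 by a single bond. B3 carries three hydrogens, and H3 is the one of these that will travel. N6 carries three hydrogens as well, and H6 is the one of these that will travel. The drawing puts a formal negative charge on B3 and a formal positive charge on N6. Apart from the link between them, these two atoms bear only hydrogens, and neither carries a carbon group.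

The partner is the aldehyde `CCC(C)(C)[CH:4]=[O:7]`. Its carbon C4 is double-bonded to oxygen O7 and carries one hydrogen. O7 has no other neighbour. The remaining neighbour of C4 is a carbon bearing two methyl groups and one ethyl group, so that carbon has no hydrogen of its own.

Now read across the arrow. H3 goes from B3 to C4: B3-H3 breaks and H3-C4 forms. H6 goes from N6 to O7: H6-N6 breaks and H6-O7 forms. That makes two bonds that form and two that break, all in the same step as drawn. C4-O7 drops to a single bond. The other hydrogens on B3 and N6 stay where they are, and so does the hydrogen that C4 already carries.

On the right stand two molecules. In `[BH2:3][NH2:6]`, B3 is still joined to N6, drawn with a single bond, each of the two atoms has two hydrogens, and both are drawn without formal charge. The other product, `CCC(C)(C)[CH2:4][OH:7]`, is an alcohol: C4 carries the former H3 beside its original hydrogen, and O7 carries the former H6. The carbon with its two methyl groups and its ethyl group stands on C4 on this side as well.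

A bond's progress is the share made of its change in Wiberg bond order from end to end of the path; the energies, electronic, in the gas phase, at B3LYP-D3(BJ)/def2-SVP, count from the complex of the two partners. This step's barrier is 11.0 kcal/mol and its reaction energy -13.6 kcal/mol. At the saddle point H6-O7 measures 1.35 Å (bond order 0.30), H3-C4 measures 1.41 Å (bond order 0.41), H6-N6 measures 1.15 Å (bond order 0.59) and B3-H3 measures 1.36 Å (bond order 0.54). There the four forming and breaking bonds have come 37% of their way on the mean; in its class, 235 steps computed alike, the median is 38% and eight of ten lie between 34% and 40%: this step lies inside that span. Up to a reaction energy of -17.5 kcal/mol, their median, these steps make up the more downhill half, with saddle points at a median of 36%; the other half at 39%: in this class the bonds have come less far at the saddle points of the more downhill steps; this step is of the less downhill half. Its class beside two others computed alike, in the order of their median reaction energies; each gives that median and the median of how far the bonds have come at the saddle points: an uncatalysed four-centre hydrosilylation of a carbonyl group, 44 steps: -36.5 kcal/mol, 42%; this step's class, 235 steps: -17.5 kcal/mol, 38%; a [3,3]-sigmatropic shift of an allylic azide (Winstein rearrangement), 72 steps: +3.5 kcal/mol, 52%. On a next step of this step's class allow for 4 points to either side of the class's median: eight of ten or more of its steps lie within that; less far the more downhill that next step is.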